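Two bonds to silicon are at stake in `CO/[CH:6]=[CH:7]/[CH2:1][SiH3:3]>>CO[C@H:6]([CH:7]=[CH2:1])[SiH3:3]`: Si3-C6 forms and Si3-C1 breaks. As drawn, from left to right, this step is a 1,3-silyl shift of an allylsilane. The reactant is an open chain. Its silyl group, a silicon bearing three hydrogens, stands on C1, a methylene carbon with two hydrogens. C1 is joined by a single bond to C7, and C7, which bears one hydrogen, is joined by a double bond to C6. C6 bears one hydrogen and the methoxy group, whose oxygen is bound directly to this alkene carbon; the other side of that oxygen carries a methyl group. Across the double bond, the methoxy group and C1 are drawn on opposite sides. The reactant has no stereocentre. Three carbons, C1, C7 and C6, make up the frame of the step, and Si3 is the atom that passes from one end of this frame to the other. The three hydrogens on Si3 stay on it, and the methoxy group stays on C6. In the same step C1-C7 rises to a double bond and C7-C6 drops to a single bond. The product is new in two places: C1 and C7 now make up a vinyl group, with C1 as its methylene end, and C6 now bears the silyl group, the methoxy group, the vinyl group and one hydrogen. With these four different substituents, C6 is a stereocentre, drawn with one configuration. Electronic energies in the gas phase, barriers from the reactant at its lowest located minimum; both levels on geometries from B3LYP-D3(BJ)/def2-SVP. This step's barrier reads 57.5 kcal/mol at B3LYP-D3(BJ)/def2-SVP and 55.8 kcal/mol at B3LYP-D3(BJ)/def2-TZVP, a move by -1.7 kcal/mol. The class's own record, 34 steps computed alike: a median move of -1.3 kcal/mol, eight of ten from -1.6 kcal/mol to -1.1 kcal/mol: this step lies under the lower end of that span. The barrier at B3LYP-D3(BJ)/def2-SVP with the class's median added came within 0.3 kcal/mol of the barrier at B3LYP-D3(BJ)/def2-TZVP in eight of ten or more of these steps: allow for as much on a next step of the class. For this step the sum is 56.2 kcal/mol and the barrier at B3LYP-D3(BJ)/def2-TZVP 55.8 kcal/mol: 0.4 kcal/mol apart, outside the allowance.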